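`FC(F)(F)/[CH:2]=[CH:8]/[CH:1]=[CH2:4].Fc1c(F)c(F)c(C[CH:9]=[O:6])c(F)c1F`

The ring: six reacting atoms, C2, C8, C1 and C4 from the diene and O6 and C9 from the aldehyde, all labelled in `FC(F)(F)/[CH:2]=[CH:8]/[CH:1]=[CH2:4].Fc1c(F)c(F)c(C[CH:9]=[O:6])c(F)c1F>>Fc1c(F)c(F)c(C[C@H:9]2[CH2:4][CH:1]=[CH:8][C@@H:2](C(F)(F)F)[O:6]2)c(F)c1F`. That is the trifluoromethyl member. Its diene is `C=C/C=C/C(F)(F)F`. The hydrogen member takes `C=CC=C` as its diene and keeps the same aldehyde, `[O:6]=[CH:9]Cc1c(F)c(F)c(F)c(F)c1F`, with the pentafluorophenyl group on the methylene next to C9.

Reading the drawing: two bonds form, C4-C9 and C2-O6, and the product ring has six members as drawn. C9-O6 drops to a single bond, C4-C1 drops to a single bond, C8-C2 drops to a single bond, and C1-C8 rises to a double bond.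

One change separates the two members, and it sits on C2: a hydrogen in one, a trifluoromethyl group in the other. C2 is itself a reacting atom, one that gains a bond. What does the swap do to the barrier? What does it do to C2-O6, the bond made at the substituted carbon? What about C4-C9, at the other end of the diene from the group? And where does the step end?

Energies need a convention: unless the sentence names something else, read every energy as electronic energy at ωB97M-V/def2-TZVP on geometries from B3LYP-D3(BJ)/def2-SVP in the gas phase and every barrier as measured from the separated molecules. With the group on C2 changed, going from the hydrogen member to the trifluoromethyl member raises the barrier in electronic energy above the separated molecules at ωB97M-V/def2-TZVP//B3LYP-D3(BJ)/def2-SVP in the gas phase by 1.1 kcal/mol, from 24.1 kcal/mol to 25.2 kcal/mol.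

Now the two transition states, each with the reacting atoms in a ring of six, endo in both members. For the talk of bonds coming up, bond orders are Wiberg bond orders in the IAO basis, at B3LYP-D3(BJ)/def2-SVP. Begin at C2-O6, the bond on the carbon that carries the change: how long is it in each member, and how much of its change in bond order has it made? Then C4-C9, the same two questions. Then how evenly the two forming bonds move. Across the pair, the two members are about the same in the C4-C9 distance, the C2-O6 distance, the mean share of their change in bond order that the two forming bonds have made and the synchronicity, all at the transition state. Along the path, the transition state is central in both members.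

Now the end of the step. In `Fc1c(F)c(F)c(C[C@H:9]2[CH2:4][CH:1]=[CH:8][C@@H:2](C(F)(F)F)[O:6]2)c(F)c1F` the ring is closed, C2 carries O6 and the trifluoromethyl group, and the double bond stands at C1-C8. The hydrogen member ends at `Fc1c(F)c(F)c(C[C@@H:9]2[CH2:4][CH:1]=[CH:8][CH2:2][O:6]2)c(F)c1F`, with the same ring and a methylene at C2. The reaction energy in electronic energy between the separate, relaxed molecules of the two sides at ωB97M-V/def2-TZVP//B3LYP-D3(BJ)/def2-SVP in the gas phase for the hydrogen member, -29.1 kcal/mol, and that for the trifluoromethyl member, -29.3 kcal/mol, are about the same.

Last entry, the two barriers on the method used for the geometries: the barrier in electronic energy above the separated molecules at B3LYP-D3(BJ)/def2-SVP in the gas phase for the hydrogen member, 17.3 kcal/mol, and that for the trifluoromethyl member, 17.6 kcal/mol, are about the same.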